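Notes to self on a four-centre fragmentation, forecast against calculation. The forecaster could see the structures, the list of bonds that change, and what was asked. It could see no energy, no length and no bond order from the calculation.

The reaction is `[H]/N=[CH:5]\[C@@H:1](N)[C@H:9](C)[CH:6]=O>>C/[CH:9]=[CH:1]/N.[H]/N=[CH:5]\[CH:6]=O`. In the reactant `[H]/N=[CH:5]\[C@@H:1](N)[C@H:9](C)[CH:6]=O` the backbone carbons C1 and C9 are joined to each other. C1 carries the amino group and the imine carbon C5. C9 carries the methyl group and the aldehyde carbon C6. On the way to `C/[CH:9]=[CH:1]/N` and `[H]/N=[CH:5]\[CH:6]=O`, C1-C5 breaks, C9-C6 breaks and C6-C5 forms. C1-C9 rises to a double bond. The four reacting carbons make a ring of four atoms at the transition state.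

Now the forecast. The forecaster pictured two sigma bonds trading partners in one motion within that four-membered ring. The forecaster reasoned that such a four-centre process lacks a favourable orbital topology, so the barrier should be large for a ring process. It thought that both products are stabilised, and it expected this to keep the barrier from running away. The amino group was expected to push electron density into the developing backbone double bond, and the methyl group was expected to help as well. The forecaster argued that the other fragment would profit from conjugation between its two double bonds. On geometry, the forecaster assumed that the two breaking bonds are of like kind and would break synchronously. It therefore expected a roughly symmetric saddle point near the midpoint, with the forming bond still long and C9-C6 stretched by a comparable amount. The forecaster judged that the stabilisation of the products would be too weak to pull the saddle point toward the product side, but it mistook the direction of that pull, which by the Hammond postulate is toward the reactant side.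

Then the calculation, geometry before energy. The saddle point has a single imaginary frequency of 502i cm-1, and the path has a single stage. The ring at that point shows lengths of 1.86 Å for C6-C5 and 2.24 Å for C1-C5 and 1.58 Å for C9-C6 at the transition state. For reference, the reactant starts with a C1-C5 distance of 1.52 Å at the reactant end of the path and a C9-C6 distance of 1.52 Å. So I remember what the next numbers mean: bond orders are Wiberg bond orders in the IAO basis and charges are IAO charges, at B3LYP-D3(BJ)/def2-SVP. The calculation gives a C6-C5 bond order of 0.54 at the transition state, a C1-C5 bond order of 0.25 and a C9-C6 bond order of 0.85. Expressed as progress, C1-C5 has covered 76% of the way to its product bond order, while C9-C6 has covered 13% of the way to its product bond order. The guess that these two bonds would break synchronously does not hold, and the saddle point is less symmetric than forecast. For the new bond, C6-C5 has covered 55% of the way to its product bond order. On the sequence, along the path C9-C6 lags behind C1-C5, and along the path C9-C6 lags behind C6-C5. The motion across the saddle point tells where the action is: of the stretching of the three forming and breaking bonds in the imaginary mode, C6-C5 makes up 70%, and of the stretching of the three forming and breaking bonds in the imaginary mode, C9-C6 makes up 5%. Averaged over the ring, the three forming and breaking bonds have made 48% of their change in bond order on average at the transition state.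

For the energies, the level is ωB97M-V/def2-TZVP//B3LYP-D3(BJ)/def2-SVP in the gas phase and the energies are given in electronic energy, unless something else is named; a barrier is counted from the minimum at the reactant end of the path. The calculation gives a barrier of 60.6 kcal/mol in electronic energy above the minimum at the reactant end of the path at ωB97M-V/def2-TZVP//B3LYP-D3(BJ)/def2-SVP in the gas phase. The two fragments come out with a reaction energy of 18.3 kcal/mol in electronic energy between the minima at the two ends of the path at ωB97M-V/def2-TZVP//B3LYP-D3(BJ)/def2-SVP in the gas phase.

Verdicts, item by item. On the height of the climb: the blind forecast of 58.0 kcal/mol for the barrier in electronic energy above the minimum at the reactant end of the path at ωB97M-V/def2-TZVP//B3LYP-D3(BJ)/def2-SVP in the gas phase came out 2.6 kcal/mol too low. On where the saddle point sits: the blind forecast that the transition state would be central holds: this is a central transition state. On the new bond: the blind forecast of 2.10 Å for C6-C5 at the transition state came out 0.24 Å too long. On the aldehyde side of the ring: the forecast of 2.05 Å for C9-C6 came out 0.47 Å too long.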